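Here is our step on the board, as drawn: `CC(=O)[N-:7]/[N+:5](C)=[N:4]/C.C[C:8]#[CH:2]>>CC(=O)[N:7]1[N:5](C)[N:4](C)[C:8](C)=[CH:2]1`. The forecaster thought at once of the three-nitrogen chain as an electron-rich dipole with a high-lying occupied orbital. It reasoned that this orbital would push electrons into the empty pi orbital of the alkyne.

Before we follow that thought any further, let us read the drawing together and name what we are looking at. As drawn, from left to right, this step is a 1,3-dipolar cycloaddition of an azimine to an alkyne. Partner A is `C/[N:4]=[N+:5](\C)[N-:7]C(C)=O`, which bears N4, N5 and N7, and partner B is `[CH:2]#[C:8]C`, which bears C2 and C8. In partner A, N7 carries the acetyl group and the formal negative charge, N5 carries a methyl group and the formal positive charge, and N4 carries a methyl group and a double bond to N5. In partner B, C8 carries the methyl group and C2 carries the terminal hydrogen. Two bonds form, N4-C8 and N7-C2, and a ring of five atoms closes. N4-N5 drops to a single bond, and the triple bond C8-C2 becomes a double bond.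

Now we go back to the forecaster's line of thought and take it slowly. The forecaster argued that the acetyl group on N7 would spread out the negative charge and temper the donation. It judged that partner B would be an unactivated alkyne, and that neither partner would be strongly polarized toward the other. The forecaster expected a distortion cost for bending a linear dipole and a linear alkyne, but it was mistaken in taking the dipole to be linear, since an azimine is already bent at its central nitrogen. The forecaster inferred a single figure for the barrier from these points.

The two new bonds came next in its reasoning. The forecaster reasoned that N7 should be the more nucleophilic end and that C2 should be the open terminal carbon, so N7-C2 should be the more advanced bond. It expected N4-C8 to trail, since a methylated nitrogen would meet a methyl-bearing carbon with a poorer electronic match. The forecaster guessed a separate length for each bond, with N4-C8 the longer one. Finally, the forecaster reasoned that a strongly exothermic step from a high-energy dipole should pass through an early transition state, with the forming bonds still long.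

Now we turn to the calculation, and we begin with the energies. We fix our convention on the board: barriers are counted from the separated molecules; unless something else is named they are given in electronic energy, in the gas phase, at ωB97M-V/def2-TZVP//B3LYP-D3(BJ)/def2-SVP. Next comes the height of the climb, method by method. Keeping the structures of the saddle point and of the minima on both sides as B3LYP-D3(BJ)/def2-SVP gave them, the barrier in electronic energy above the separated molecules in the gas phase is 8.2 kcal/mol at B3LYP-D3(BJ)/def2-SVP, 15.9 kcal/mol at B3LYP/6-31G(d), 10.8 kcal/mol at ωB97X-D/def2-SVP, 15.6 kcal/mol at ωB97X-D/def2-TZVP and 13.8 kcal/mol at ωB97M-V/def2-TZVP. The blind forecast of 20.0 kcal/mol for the barrier in electronic energy above the separated molecules at ωB97M-V/def2-TZVP//B3LYP-D3(BJ)/def2-SVP in the gas phase came out 6.2 kcal/mol too high.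

What happens when we surround the molecules with a continuum medium? Going from the gas phase to the SMD (solvation model based on density) continuum model of toluene at B3LYP-D3(BJ)/def2-SVP, in electronic energy, moves the barrier, counted from the separated molecules, by 0.5 kcal/mol, which counts as about the same. Going from the gas phase to the SMD (solvation model based on density) continuum model of acetonitrile at B3LYP-D3(BJ)/def2-SVP, in electronic energy, raises the barrier, counted from the separated molecules, by 2.5 kcal/mol.

Let us now pull the saddle point apart into its two partners and see what each one pays. The saddle point costs 10.0 kcal/mol of electronic energy to distort partner A into its transition-state shape at B3LYP-D3(BJ)/def2-SVP in the gas phase. It also costs 11.1 kcal/mol of electronic energy to distort partner B into its transition-state shape at B3LYP-D3(BJ)/def2-SVP in the gas phase. With the two brought into contact, the calculation finds an electronic interaction energy of -12.8 kcal/mol between the two distorted partners at the transition state at B3LYP-D3(BJ)/def2-SVP in the gas phase. Looking across the whole step, we write down a -64.5 kcal/mol reaction energy in electronic energy between the separate, relaxed molecules of the two sides at ωB97M-V/def2-TZVP//B3LYP-D3(BJ)/def2-SVP in the gas phase.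

Now we come to the geometry of the saddle point, one new bond at a time. The optimised structure has N4-C8 measuring 2.18 Å at the transition state. The forecast of 2.35 Å for N4-C8 came out 0.17 Å too long. On the second new bond we find N7-C2 measuring 2.15 Å. The forecast of 2.15 Å for N7-C2 came out exactly right, which counts as a hit. For scale, we write the finished ring beside these, with N4-C8 measuring 1.40 Å at the product end of the path and N7-C2 measuring 1.42 Å.

How far have the bonds come at the saddle point? We need a measure for that, so we define it here: by bond order is meant the Wiberg bond order in the IAO basis, by charge the IAO charge, at B3LYP-D3(BJ)/def2-SVP. The two new bonds carry a bond order of 0.33 for N4-C8 at the transition state and a bond order of 0.32 for N7-C2. Inside the partners we note a bond order of 1.35 for N4-N5, a bond order of 2.47 for C8-C2 and a bond order of 1.24 for N5-N7. The path has a single stage. Along the path N7-C2 and N4-C8 change together. N4-C8 has covered 29% of the way to its product bond order at the transition state, and N7-C2 has covered 31% of the way to its product bond order. On average the two forming bonds stand at 30% of their change in bond order. The blind forecast that the transition state would be early holds: this is an early transition state.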